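The ring of atoms in which the bonds change is read from the reaction as drawn: `O=S(=O)(c1ccccc1)[CH:3]=[N+:8]=[N-:6].c1coc([C:1]#[CH:4])n1>>O=S(=O)(c1ccccc1)[C@@H:3]1[N:8]=[N:6][CH:4]=[C:1]1c1ncco1`. At the saddle point the reacting atoms form a ring of five atoms: C3, N8 and N6 from the diazo compound `[N-]=[N+]=CS(=O)(=O)c1ccccc1`, with C4 and C1 from the alkyne `C#Cc1ncco1`.

As drawn, from left to right, this step is a 1,3-dipolar cycloaddition of a diazo compound to an alkyne.

Which bonds change around that ring? Two bonds form, C3-C1 and N6-C4. C3-N8 drops to a single bond. C1-C4 is drawn as a triple bond in the alkyne and as a double bond in the product. The substituents stay where they are: C3 carries the phenylsulfonyl group and one hydrogen on both sides of the arrow, C1 carries the oxazole ring, and C4 carries its hydrogen.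

Where do the structures of this step come from? The saddle point and the minima on both sides were optimised at B3LYP-D3(BJ)/def2-SVP. Each other level named here is a single point on those geometries. Two questions are open. How high is the barrier at the geometry's own level, and what do three other levels give for the same structures?

The first question needs the convention for the energies. The level is B3LYP-D3(BJ)/def2-SVP in the gas phase and the energies are given in electronic energy, unless something else is named; a barrier is counted from the separated molecules. For the saddle point, the calculation arrives at a barrier in electronic energy above the separated molecules at B3LYP-D3(BJ)/def2-SVP in the gas phase that comes to 7.4 kcal/mol. Between the two sides of the arrow it finds a reaction energy in electronic energy between the separate, relaxed molecules of the two sides at B3LYP-D3(BJ)/def2-SVP in the gas phase that comes to -61.6 kcal/mol.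

What does M06-2X/6-31G(d) make of the same structures? The single point on the saddle point yields a barrier in electronic energy above the separated molecules at M06-2X/6-31G(d)//B3LYP-D3(BJ)/def2-SVP in the gas phase that comes to 10.5 kcal/mol. Put against the geometry's own level, going from B3LYP-D3(BJ)/def2-SVP to M06-2X/6-31G(d)//B3LYP-D3(BJ)/def2-SVP, in electronic energy in the gas phase, raises the barrier, counted from the separated molecules, by 3.0 kcal/mol. For the two sides of the arrow, this single point has a reaction energy in electronic energy between the separate, relaxed molecules of the two sides at M06-2X/6-31G(d)//B3LYP-D3(BJ)/def2-SVP in the gas phase that comes to -63.5 kcal/mol.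

What stands at PBE0-D3(BJ)/def2-TZVP for the same two quantities? The saddle point comes out with a barrier in electronic energy above the separated molecules at PBE0-D3(BJ)/def2-TZVP//B3LYP-D3(BJ)/def2-SVP in the gas phase that comes to 11.9 kcal/mol, and the overall step with a reaction energy in electronic energy between the separate, relaxed molecules of the two sides at PBE0-D3(BJ)/def2-TZVP//B3LYP-D3(BJ)/def2-SVP in the gas phase that comes to -62.4 kcal/mol. How far is that barrier from the starting value? In the calculation, going from B3LYP-D3(BJ)/def2-SVP to PBE0-D3(BJ)/def2-TZVP//B3LYP-D3(BJ)/def2-SVP, in electronic energy in the gas phase, raises the barrier, counted from the separated molecules, by 4.4 kcal/mol.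

And what does ωB97M-V/def2-TZVP make of the same structures? For the overall step it gives a reaction energy in electronic energy between the separate, relaxed molecules of the two sides at ωB97M-V/def2-TZVP//B3LYP-D3(BJ)/def2-SVP in the gas phase that comes to -58.7 kcal/mol. For the saddle point it gives a barrier in electronic energy above the separated molecules at ωB97M-V/def2-TZVP//B3LYP-D3(BJ)/def2-SVP in the gas phase that comes to 13.5 kcal/mol. And the distance from the geometry's own level? Here, going from B3LYP-D3(BJ)/def2-SVP to ωB97M-V/def2-TZVP//B3LYP-D3(BJ)/def2-SVP, in electronic energy in the gas phase, raises the barrier, counted from the separated molecules, by 6.1 kcal/mol.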